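What did the forecaster have in front of it, and what was kept back? It had the two drawn structures, the list of bonds that change, and the method to be used. It had no energy, no distance and no bond order from the calculation itself.

The starting material is `C[c:3]1[n:9][cH:5][c:7](O)[n:1]1N`, a five-membered ring made of N1, C3, N9, C5 and C7. N1 carries an amino group, C3 a methyl group and C7 a hydroxy group. The product is `C[C:3]1=[N:9][CH:5]1/[C:7](O)=[N:1]/N`. In it C3, N9 and C5 make up a three-membered ring, and C7 hangs outside that ring, still bearing its hydroxy group and now drawn with a double bond to N1. To get from one drawing to the other, N1-C3 breaks and C3-C5 forms. With labels on the atoms the step reads `C[c:3]1[n:9][cH:5][c:7](O)[n:1]1N>>C[C:3]1=[N:9][CH:5]1/[C:7](O)=[N:1]/N`.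

The forecaster reasoned that the step gives up the special stability of the five-membered ring and buys a small, energy-rich ring with it. It concluded that the product should lie well above the starting material. From that the forecaster inferred that the transition state would look like the product and would come late. It pictured C3-C5 as already fairly short there, and it pictured N1-C3 as stretched somewhat beyond it. The forecaster thought that the methyl group on C3 and the amino group on N1 would help a little, but it judged that neither could make up for what the ring gives up. The barrier was therefore expected to be very high, of the kind the forecaster associated with ring-opening rearrangements of such rings.

Now to the optimised structures, geometry before energy. At the saddle point the reacting atoms form a ring of four atoms. The bond being made comes up with a C3-C5 distance of 1.92 Å at the transition state, on its way to a C3-C5 distance of 1.46 Å at the product end of the path. The blind forecast of 1.95 Å for C3-C5 at the transition state is 0.03 Å longer than the calculated value and counts as a hit. The bond being given up starts from an N1-C3 distance of 1.39 Å at the reactant end of the path, and the saddle point has an N1-C3 distance of 2.22 Å at the transition state. On this second distance, the forecast of 2.05 Å for N1-C3 is 0.17 Å shorter than the calculated value.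

Distances tell only part of what a bond is doing, and bond orders and charges fill in the rest. A word on definitions: the charges are IAO charges and the bond orders are of Wiberg's kind, in the IAO basis. The saddle point shows a C3-C5 bond order of 0.41 at the transition state and an N1-C3 bond order of 0.25. The neighbouring ring bonds can be read the same way, with a C3-N9 bond order of 1.99 and an N1-C7 bond order of 1.43. The charge on the departing nitrogen goes from a charge of -0.05 e on N1 at the reactant end of the path to a charge of -0.34 e on N1 at the transition state. For the carbon it leaves, the computed values are a charge of 0.16 e on C3 at the reactant end of the path and a charge of 0.28 e on C3 at the transition state.

How far has each of the two bonds come? N1-C3 has made 79% of its change in bond order, while C3-C5 has made 40% of its change in bond order. As for the sequence, along the path N1-C3 changes before C3-C5, and the path runs in one stage. Putting the two bonds on one scale, on average the two forming and breaking bonds stand at 60% of their change in bond order at the transition state. Where the saddle point sits on the path is the next question: the blind forecast that the transition state would be late does not hold: the transition state is central.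

That leaves the energies. For these, the level is B3LYP-D3(BJ)/def2-SVP in the gas phase and the energies are given in electronic energy, unless something else is named; a barrier is counted from the minimum at the reactant end of the path. Between the two ends the calculation finds a 39.7 kcal/mol reaction energy in electronic energy between the minima at the two ends of the path at B3LYP-D3(BJ)/def2-SVP in the gas phase. Two other functionals were tried on the same geometries. One returns a barrier of 87.9 kcal/mol in electronic energy above the minimum at the reactant end of the path at M06-2X/def2-TZVP//B3LYP-D3(BJ)/def2-SVP in the gas phase. The other returns a barrier of 86.2 kcal/mol in electronic energy above the minimum at the reactant end of the path at ωB97M-V/def2-TZVP//B3LYP-D3(BJ)/def2-SVP in the gas phase. The climb on the surface where the geometries were optimised comes out as a barrier of 88.0 kcal/mol in electronic energy above the minimum at the reactant end of the path at B3LYP-D3(BJ)/def2-SVP in the gas phase. The blind forecast of 62.0 kcal/mol for the barrier in electronic energy above the minimum at the reactant end of the path at B3LYP-D3(BJ)/def2-SVP in the gas phase lies 26.0 kcal/mol under the calculated value.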